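Cyano member: `C[C:8](=[S:2])[O:6][c:7]1ccccc1C#N>>C[C:8]([S:2][c:7]1ccccc1C#N)=[O:6]`. Phenoxy member: `C[C:8](=[S:2])[O:6][c:7]1ccccc1Oc1ccccc1>>C[C:8]([S:2][c:7]1ccccc1Oc1ccccc1)=[O:6]`. As drawn, from left to right, either reaction is a 1,3 shift of an aryl group from oxygen to sulfur in O-aryl thiono compounds.

What stays the same in both is the reacting core. A methyl group sits on C8, C8 carries S2 by a drawn double bond, and C8 is joined through O6 to C7, a carbon of a benzene ring. Each reactant is therefore an aryl ester of thioacetic acid, with sulfur as the doubly bound atom and oxygen as the link to the ring. The bond changes are shared as well: C7-S2 forms and C7-O6 breaks. O6-C8 rises to a double bond and C8-S2 drops to a single bond. The methyl group stays on C8 and the benzene ring stays whole.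

The one thing changed is the group on that ring. The cyano member carries a cyano group there; the phenoxy member carries a phenoxy group, a second benzene ring joined through its own oxygen. Both groups stand in the same place, on the ring carbon directly next to C7. That puts the group next to an atom whose bonds change, and not on one.

Each product is a thioester: C8 holds the methyl group and O6 as a carbonyl oxygen, and S2 links C8 to C7. The cyano group or phenoxy group still stands next to C7.

The barriers are given in electronic energy, in the gas phase; the geometries come from B3LYP-D3(BJ)/def2-SVP for both levels; both members' barriers are counted from the reactant at its lowest located minimum; two barriers that lie 1.0 kcal/mol or less apart count as too close to call. At B3LYP-D3(BJ)/def2-SVP one finds a barrier of 39.5 kcal/mol for the cyano member and of 41.9 kcal/mol for the phenoxy member; the cyano member's is the lower by 2.4 kcal/mol. At B3LYP-D3(BJ)/def2-TZVP the calculation gives 37.5 kcal/mol for the cyano member and 40.1 kcal/mol for the phenoxy member: the two lie 2.6 kcal/mol apart, and the cyano member has the lower barrier. With the change of level the cyano member's barrier moves by -2.0 kcal/mol and the phenoxy member's by -1.8 kcal/mol; the phenoxy member's barrier less the cyano member's makes a gap of +2.4 kcal/mol before the change and of +2.6 kcal/mol after, a move of 0.2 kcal/mol. With 177 pairs of 162 reactions of this class counted, a barrier's move has a median size of 2.2 kcal/mol, a gap's move one of 0.1 kcal/mol, and eight of ten gaps move by no more than 0.3 kcal/mol; the order that is called at B3LYP-D3(BJ)/def2-SVP, in 48 pairs, stands at B3LYP-D3(BJ)/def2-TZVP in 43, is turned round in none and is too close to call in 5; the class's count takes in this pair too. As for a further pair of this class, the gap at B3LYP-D3(BJ)/def2-TZVP is estimated as the gap at B3LYP-D3(BJ)/def2-SVP, plus or minus 0.3 kcal/mol in eight cases of ten; the barriers themselves move at least twice as far: 2.2 kcal/mol in the median against 0.1 kcal/mol; how true either level is lies outside these numbers. With 0.2 kcal/mol, the move of this pair's gap lies within the allowance of 0.3 kcal/mol; the pair's order holds: the cyano member has the lower barrier at B3LYP-D3(BJ)/def2-SVP and at B3LYP-D3(BJ)/def2-TZVP.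

How often such an estimate holds was counted on some computed cases of the class; for further cases it may hold less often.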